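For the step `C[C:5]#[N+:6][O-:8].COC(=O)[C:1](F)=[CH2:3]>>COC(=O)[C@:1]1(F)[C:5](C)=[N:6][O:8][CH2:3]1`, which bonds are made and broken, and how high is the barrier from one setting of the calculation to the next?

Two bonds have to be made, C5-C1 and O8-C3, and no bond breaks outright: C5-N6 drops to a double bond and C1-C3 drops to a single bond. The structures show where these changes come from. One partner is a chain of three atoms, C5, N6 and O8. C5 carries a methyl group and is triply bonded to N6, N6 bears a formal plus charge, and O8 bears a formal minus charge. The other partner holds the double bond C1-C3. C1 bears a fluorine atom and the methyl ester group, and C3 is the methylene end.

The product as drawn tells how the two partners meet: the carbon end of the chain, C5, is joined to the substituted carbon C1, and the oxygen end, O8, is joined to the methylene carbon C3. The two ends of the chain are thereby tied to the two ends of the double bond, so a five-membered ring closes, running from C1 through C5, N6, O8 and C3 back to C1. In this ring C5 has a double bond to N6, O8 has single bonds to N6 and C3, and the formal charges are gone. C1 now carries four different groups: the fluorine atom, the ester carbon, C5 and C3. It is a stereocentre in the drawn product.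

All of this belongs to the same step, with one saddle point, where the reacting atoms form a ring of five atoms and the ester carbonyl group is s-cis to the reacting double bond C1-C3. How high that saddle point lies is a question for the calculation.

Each number in a solvent rests on single points at the gas-phase geometries, in electronic energy at B3LYP-D3(BJ)/def2-SVP, and is set against the gas phase; the barrier is counted from the complex of the two partners; up to 0.5 kcal/mol counts as about the same. For this step the calculation gives a barrier of 16.5 kcal/mol in the gas phase. Acetonitrile raises the barrier by 0.8 kcal/mol in the conductor-like model and raises it by 0.5 kcal/mol in SMD: the second counts as about the same as in the gas phase. Toluene raises the barrier by 0.4 kcal/mol in the conductor-like model and raises it by 0.6 kcal/mol in SMD: the first counts as about the same as in the gas phase. In the conductor-like model the barrier comes out about the same in acetonitrile and in toluene: 0.4 kcal/mol apart. The ester group on C1 and the methyl group on C5 stay bonded where they are drawn on both sides of the arrow. The charges are IAO charges. The labelled atoms are C5, N6 and O8 of the chain and C1 and C3 of the double bond as drawn, and at them C5-C1 and O8-C3 form, C5-N6 drops to a double bond and C1-C3 drops to a single bond. At the transition state the labelled atoms bear 0.21 e less charge, signs aside, than at the reactant end of the path. Take 100 steps computed alike whose labelled atoms bear over 0.10 e less charge, signs aside, at the transition state: acetonitrile in the conductor-like model lowers the barrier in 31 of them, leaves it about the same in 36 and raises it in 33; this step is among the 33 with the higher barrier; in SMD acetonitrile leaves this step's barrier about the same.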